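`CC(=O)O[C:2](=[CH2:9])[CH-:5][N+:6]#[C:1]C>>CC(=O)O[C:2]1=[CH:5][N:6]=[C:1](C)[CH2:9]1`

`C[C:1]#[N+:6][CH-:5][C:2](Oc1ccccc1)=[CH2:9]>>C[C:1]1=[N:6][CH:5]=[C:2](Oc2ccccc2)[CH2:9]1`

The two reactions shown share their class: either one, taken from left to right as drawn, is a 1,5-electrocyclisation of a C-vinyl nitrile ylide.

A single group separates the two structures: the acetoxy member bears an acetoxy group where the phenoxy member bears a phenoxy group. In each member that group is held through its oxygen on C2, on the left-hand side and on the right-hand side, so it sits on an atom whose bonds change and next to C9, one end of the new bond. The left-hand side of each reaction is an open chain: the methylene carbon C9 is double-bonded to C2, and C2 is joined to C5, which carries a formal negative charge. C5 is joined to N6, which carries a formal positive charge and is triple-bonded to C1, the carbon with the methyl group. The right-hand side of each reaction is a neutral molecule with a five-membered ring. That ring closes through the new bond C1-C9, the one bond absent from the left-hand side. C2-C9 drops to a single bond, C5-C2 rises to a double bond and C1-N6 drops to a double bond. No pair of atoms bonded on the left-hand side is parted on the right-hand side, and both formal charges are gone.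

At neither level is a structure relaxed again: reactants and products stand as optimised at B3LYP-D3(BJ)/def2-SVP; for both members the reaction energy is taken between the reactant and the product, each at its lowest located minimum, right-hand side less left-hand side; two reaction energies within 1.0 kcal/mol of each other are too close to call; otherwise the more negative one is named as the lower; only the level changes; the reaction energies stay electronic and in the gas phase.

The reaction energies at B3LYP/def2-SVP are -40.2 kcal/mol (the acetoxy member) and -38.0 kcal/mol (the phenoxy member), so that the acetoxy member lies 2.2 kcal/mol lower.

The acetoxy member's reaction energy at B3LYP-D3(BJ)/def2-SVP amounts to -40.5 kcal/mol, the phenoxy member's to -38.9 kcal/mol; the two differ by 1.6 kcal/mol, with the acetoxy member the lower.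

Run the phenoxy member's reaction forwards and the acetoxy member's backwards, on paper: the energy of that exchange is the phenoxy member's reaction energy less the acetoxy member's.

The step from B3LYP/def2-SVP to B3LYP-D3(BJ)/def2-SVP changes the reaction energy of the acetoxy member by -0.3 kcal/mol and that of the phenoxy member by -0.9 kcal/mol; the difference was +2.2 kcal/mol and becomes +1.6 kcal/mol: a change of 0.6 kcal/mol.

From 108 reactions of this class 121 pairs were formed and counted: signs aside, the median is 0.9 kcal/mol for a reaction energy's shift and 0.5 kcal/mol for a difference's change, and 0.9 kcal/mol bounds the change in eight pairs out of ten; a lower member is named at B3LYP/def2-SVP in 87 pairs; at B3LYP-D3(BJ)/def2-SVP that member stays lower in 78, gives way in none, and the call is too close in 9; this pair is one of the pairs counted for the class.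

In the case of one more pair from this class, estimate the difference at B3LYP-D3(BJ)/def2-SVP by the one at B3LYP/def2-SVP; eight times out of ten the two lie within 0.9 kcal/mol; the ranking is kept in 78 of 87 ranked pairs; one reaction energy alone shifts by 0.9 kcal/mol in the median, more than the 0.5 kcal/mol of a difference but short of double; the counts compare one setting with the other and give no verdict on either level.

This pair's own difference changes by 0.6 kcal/mol between the two settings, within the rule's 0.9 kcal/mol; the ranking is the same both times: the acetoxy member lies lower at B3LYP/def2-SVP and at B3LYP-D3(BJ)/def2-SVP.

How often such an estimate holds was counted on some computed cases of the class; for further cases it may hold less often.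

The reaction energies are better taken from ωB97M-V/def2-TZVP, which on the same geometries gives -48.1 kcal/mol for the acetoxy member and -47.1 kcal/mol for the phenoxy member.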